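Which bonds are new and which are gone between the two sides of `CO[c:6]1[cH:9][cH:4]c(=O)o[cH:8]1.c1csc([C:5]#[CH:7])c1>>CO[C:6]1=[CH:9][C@H:4]2C(=O)O[C@@H:8]1[CH:7]=[C:5]2c1cccs1`, and what sits at the reacting atoms as drawn?

As drawn, from left to right, this step is a Diels-Alder reaction of a 2-pyrone with an alkyne.

On the pyrone, C4 carries one hydrogen and is bonded to the ring's carbonyl carbon, and C8 carries one hydrogen and is bonded to the ring oxygen. C9, also with one hydrogen, links C4 to C6, and C6 bears the methoxy group and is bonded to C8. The alkyne is a thiophene with an ethynyl group on the carbon next to sulfur: C5 is the alkyne carbon bonded to the thiophene ring, and C7 is the terminal alkyne carbon, with one hydrogen. The product is one bicyclic lactone in which C4 and C8 are the bridgeheads, joined by three bridges: the ester unit, the pair C9 and C6, and the pair C5 and C7.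

Two bonds are new on the product side. C4-C5 forms between the carbonyl-bearing end of the pyrone and the thiophene-bearing alkyne carbon, and C8-C7 forms between the oxygen-bearing end of the pyrone and the terminal alkyne carbon. No atom leaves, and no connection between atoms is gone. C5-C7, a triple bond in the alkyne, is a double bond in the product. On the product side C6-C9 is a double bond with the methoxy group at C6, and C4-C9 and C6-C8 are single bonds. C4 and C8 each carry four single bonds and are drawn as stereocentres.

Electronic energies in the gas phase are used throughout; both levels are run on one set of geometries, from B3LYP-D3(BJ)/def2-SVP; reaction energies are differences between the separate, relaxed molecules of the two sides.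

The reaction energy of this step is -43.8 kcal/mol at B3LYP-D3(BJ)/def2-SVP, -46.1 kcal/mol at ωB97M-V/def2-TZVP: the reaction energy shifts by -2.3 kcal/mol.

Over 389 counted steps of this class, the same change of level shifts the reaction energy by -2.1 kcal/mol in the median, by -3.2 kcal/mol to -1.2 kcal/mol in eight of ten; this step is among those counted and lies inside that span.

As to a further step of the class, the estimate of the reaction energy at ωB97M-V/def2-TZVP is the value at B3LYP-D3(BJ)/def2-SVP less 2.1 kcal/mol, give or take 1.1 kcal/mol, that span's farthest reach from its median; the margin is on the shift between the two levels alone, not on how accurate either level is.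

Applied to this step, the rule turns -43.8 kcal/mol into -45.9 kcal/mol (less 2.1 kcal/mol); the value computed at ωB97M-V/def2-TZVP is -46.1 kcal/mol; the difference, 0.2 kcal/mol, is inside the margin.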